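The bonds to be made and broken in `C[C@@:8]1(C(F)(F)F)[CH2:2][C:7](=O)[O:9]1>>C[C:8](C(F)(F)F)=[CH2:2].O=[C:7]=[O:9]` are four: C2-C7 breaks, C8-O9 breaks, C2-C8 rises to a double bond, and O9-C7 rises to a double bond.

The step drawn here, read from left to right, is a loss of carbon dioxide from a beta-lactone ([2+2] cycloreversion to an alkene).

What is the reactant? The structure `C[C@@]1(C(F)(F)F)CC(=O)O1` is a beta-lactone, a four-membered ring of three carbons and one oxygen. With its labels it reads `C[C@@:8]1(C(F)(F)F)[CH2:2][C:7](=O)[O:9]1`. Going round the ring from the methylene carbon C2, one meets the carbonyl carbon C7, then the ring oxygen O9, then C8, whose other ring neighbour is C2.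

What do the reacting atoms carry? C8 bears a methyl group and a trifluoromethyl group beside its two ring bonds. It has no hydrogen, and it is a stereocentre as drawn. C2 carries two hydrogens and no other group, and it stands next to both C7 and C8. C7 bears the carbonyl oxygen, which has no label. O9 carries nothing beyond its two ring bonds. Both substituents of the ring therefore sit on C8, one end of the carbon-oxygen bond that breaks.

Which pieces come apart? C2-C7 and C8-O9 lie on opposite sides of the ring and share no atom. When C2-C7 breaks, the methylene carbon parts from the carbonyl carbon. When C8-O9 breaks, the substituted carbon parts from the ring oxygen. The ring then falls into two fragments, C2 with C8 and C7 with O9.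

What are the products? The alkene `C=C(C)C(F)(F)F`, labelled `C[C:8](C(F)(F)F)=[CH2:2]`, holds C8 and C2. The methyl and trifluoromethyl groups stay on C8, and C2 is the methylene end of the double bond. C8 is no stereocentre in this product. The second product is carbon dioxide, `O=C=O`, labelled `O=[C:7]=[O:9]`. Its central carbon is C7, with O9 on one side and the former carbonyl oxygen on the other.

Does any hydrogen or group change its place? As drawn, none does: C2 keeps its two hydrogens, and every substituent stays on the carbon that carried it in the ring.

At B3LYP-D3(BJ)/def2-SVP in the gas phase: electronic energies, counted from the minimum at the reactant end of the path; a bond's progress is the share made of its change in Wiberg bond order between the path's two ends.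

The step has a barrier of 40.0 kcal/mol and a reaction energy of -13.4 kcal/mol.

The saddle point in numbers: C2-C7 1.82 Å (bond order 0.52) and C8-O9 2.12 Å (bond order 0.21).

The 142 steps of its class, computed alike, have a median of 59% for how far the two breaking bonds have come at the saddle point, and eight of ten lie between 57% and 60%; here it is 61% on the mean: this step lies at the upper edge of that span.

Halved at the median of their reaction energies, -14.7 kcal/mol, these steps show a median of 59% at the saddle points of the more downhill half and of 59% in the other half: in this class the two halves do not part clearly; this step is of the less downhill half.

Beside two other classes computed alike, from the most downhill on, each with its median reaction energy and the median of how far the bonds have come at its saddle points: a 1,3-dipolar cycloaddition of a nitrile imine to an alkyne, 149 steps: -107.9 kcal/mol, 15%; this step's class, 142 steps: -14.7 kcal/mol, 59%; a 1,3-dipolar cycloaddition of nitrous oxide to an alkene, 71 steps: +0.9 kcal/mol, 42%.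

Over the steps of this step's class the bond in C2-C7's place is the further along at the saddle point in 0 of every 100, the one in C8-O9's place in 98; in 2 the two are level or no call can be made; in this step C8-O9 is the further along. At the more reliable ωB97M-V/def2-TZVP the median reaction energy for the 1,3-dipolar cycloaddition of nitrous oxide to an alkene would be about -5 kcal/mol in place of +0.9 kcal/mol, so over half of the steps counted for it are downhill, not uphill.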